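`C[S:7][O:9][C@@H:6](c1ccc(F)cc1)[C:4]#[CH:3]`

C3-S7 has to be made and C6-O9 has to be broken in `C[S:7][O:9][C@@H:6](c1ccc(F)cc1)[C:4]#[CH:3]>>C[S@:7]([CH:3]=[C:4]=[CH:6]c1ccc(F)cc1)=[O:9]`.

As drawn, from left to right, this step is a [2,3]-sigmatropic rearrangement of a propargylic sulfenate to an allenyl sulfoxide.

What is the molecule on the left? S7 carries a methyl group and a single bond to O9, and O9 is joined to C6. C6 is a stereocentre as drawn: it bears one hydrogen, a para-fluorophenyl group and C4. C4 and C3 share a carbon-carbon triple bond, and C3 ends the chain with one hydrogen.

What is the molecule on the right? S7 bears the methyl group, O9 and C3, and it is the stereocentre of this side. Sulfur has two neighbours on the left and three on the right. C3, C4 and C6 form an allene, with one hydrogen on C3, and one hydrogen and the para-fluorophenyl group on C6. Neither side carries a formal charge as drawn.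

Which other bonds change in the drawing? C4-C6 rises to a double bond, and O9-S7 rises to a double bond. C3-C4 is drawn triple on the left and double on the right.

How many atoms does the reacting ring hold? C3, C4, C6, O9 and S7 form a ring of five atoms at the transition state.

A reaction energy is the difference between the reactant and the product, each at its lowest located minimum; the comparison is of electronic energies in the gas phase; one set of geometries, optimised at B3LYP-D3(BJ)/def2-SVP, serves both levels.

For this step the calculation gives a reaction energy of 1.6 kcal/mol at B3LYP-D3(BJ)/def2-SVP and of -10.7 kcal/mol at B3LYP-D3(BJ)/def2-TZVP; that is a shift of -12.3 kcal/mol; so the reaction energy changes sign with the level.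

For this class (89 counted steps), shifts run from -12.8 kcal/mol to -11.3 kcal/mol in eight cases of ten, with a median of -11.8 kcal/mol; this step is among those counted and lies inside that span.

For a further step in this class, take 11.8 kcal/mol off the value at B3LYP-D3(BJ)/def2-SVP, and the result estimates its reaction energy at B3LYP-D3(BJ)/def2-TZVP, usually to within 1.0 kcal/mol, as far as that span reaches from the median; the margin is on the shift between the two levels alone, not on how accurate either level is.

On this step: 1.6 kcal/mol less 11.8 kcal/mol gives -10.2 kcal/mol, where B3LYP-D3(BJ)/def2-TZVP gives -10.7 kcal/mol, 0.5 kcal/mol away, inside the margin.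

How often such an estimate holds was counted on some computed cases of the class; for further cases it may hold less often.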